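In `Fc1cccc([C:5]#[N+:2][CH-:4]/[CH:7]=[CH:9]\[CH3:1])c1>>Fc1cccc(/[CH:5]=[N:2]/[CH:4]=[CH:7]\[CH:9]=[CH2:1])c1`, where between its old carbon and its new one does H1 stand at the transition state?

The step drawn here, read from left to right, is a [1,6] shift of hydrogen from a methyl group, cis to the dipole on the far carbon of the vinyl group, to the nitrile carbon of a C-vinyl nitrile ylide, giving a 2-azatriene.

Reading the drawing, note to self: H1 starts on C1, the methyl carbon, and ends on C5, the nitrile carbon. C5 also carries the phenyl ring, with a fluorine meta to it. One bond forms, H1-C5, and one breaks, H1-C1. The chain between those two carbons rearranges as well: C1-C9 rises to a double bond, C9-C7 drops to a single bond and C7-C4 rises to a double bond. The carbon-nitrogen triple bond of the ylide ends as a double bond, and the formal charges on C4 and N2 are gone in the product.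

So the open questions are these. Does the hydrogen let go of C1 and reach C5 in step, or does one bond run ahead? Does the chain keep pace? Does H1 carry charge across? How high is the climb, and where does it end?

For the bookkeeping, bond orders are Wiberg bond orders in the IAO basis and charges are IAO charges, at B3LYP-D3(BJ)/def2-SVP.

The optimised saddle point has H1-C5 at 1.45 Å and H1-C1 at 1.29 Å at the transition state, and it has a single imaginary frequency of 1065i cm-1. The two ends of the path frame those distances, with H1-C1 at 1.10 Å at the reactant end of the path and H1-C5 at 1.11 Å at the product end of the path. Distances to two different carbons are hard to compare directly, so bond orders are the better gauge here. The saddle point carries a bond order of 0.38 for H1-C5 at the transition state and a bond order of 0.55 for H1-C1. H1-C5 stands at 41% of its change in bond order, and H1-C1 stands at 42% of its change in bond order. At the transition state, H1-C1 and H1-C5 are about equally far along.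

Now the chain. Here the saddle point has a bond order of 1.25 for C1-C9 at the transition state, a bond order of 1.29 for C7-C4 and a bond order of 1.57 for C9-C7. The link to the nitrogen, drawn single at both ends, shows a bond order of 1.43 for C4-N2.

Where does this put the structure along the path? The transition state is central, and the path runs in one stage.

Does H1 change its charge in transit? The calculation has H1 with a charge of 0.13 e at the reactant end of the path and H1 with a charge of 0.12 e at the transition state.

Now the height. Here the level is ωB97M-V/def2-TZVP//B3LYP-D3(BJ)/def2-SVP in the gas phase, energies are told in electronic energy and a barrier is measured from the minimum at the reactant end of the path, save where something else is named. The climb comes out as a 13.3 kcal/mol barrier at ωB97M-V/def2-TZVP//B3LYP-D3(BJ)/def2-SVP in the gas phase, in electronic energy, above the minimum at the reactant end of the path. Does a continuum medium move it? For one such medium, going from the gas phase to the SMD (solvation model based on density) continuum model of acetonitrile at B3LYP-D3(BJ)/def2-SVP, in electronic energy, raises the barrier, counted from the reactant at its lowest located minimum, by 1.6 kcal/mol.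

And the end of the step? The path closes with a -23.3 kcal/mol reaction energy at ωB97M-V/def2-TZVP//B3LYP-D3(BJ)/def2-SVP in the gas phase, in electronic energy, between the minima at the two ends of the path.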